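`[H]/N=[C:7]1\[N-:8][C:2](C)(C)[N@@H+:9]1N`

Four atoms do the work here: C2, N8, C7 and N9. At the saddle point the reacting atoms form a ring of four atoms. I start from the drawn reactant, `[H]/N=[C:7]1\[N-:8][C:2](C)(C)[N@@H+:9]1N`. C2 carries two methyl groups and is bonded to both N8 and N9. N8 has a formal negative charge. N9 has a formal positive charge, one hydrogen and an amino group. C7 sits between N8 and N9 and holds the exocyclic imine.

Now the product, `[H]/N=[C:7](\[N:8]=[C:2](C)C)[NH:9]N`. N9-C2 breaks. That is the one bond that is cut. C2-N8 rises to a double bond. The formal charges are gone, and the chain is open. I write the whole step as `[H]/N=[C:7]1\[N-:8][C:2](C)(C)[N@@H+:9]1N>>[H]/N=[C:7](\[N:8]=[C:2](C)C)[NH:9]N` and move on.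

The saddle point and the minima on both sides were optimised at B3LYP-D3(BJ)/def2-SVP. The other two levels are single points on those geometries. What is open? How high is the barrier to cutting N9-C2? And how does that number differ from level to level?

I need a convention before any energy: barriers are counted from the minimum at the reactant end of the path; unless something else is named they are given in electronic energy, in the gas phase, at B3LYP-D3(BJ)/def2-SVP.

Shifts before barriers. I take the levels by name, one after another. In the calculation, going from B3LYP-D3(BJ)/def2-SVP to M06-2X/def2-TZVP//B3LYP-D3(BJ)/def2-SVP, in electronic energy in the gas phase, raises the barrier, counted from the minimum at the reactant end of the path, by 3.4 kcal/mol. Next level: going from B3LYP-D3(BJ)/def2-SVP to ωB97M-V/def2-TZVP//B3LYP-D3(BJ)/def2-SVP, in electronic energy in the gas phase, raises the barrier, counted from the minimum at the reactant end of the path, by 2.6 kcal/mol.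

Now the barriers themselves, in the same order of levels. For this ring opening, with the saddle point and the minima on both sides kept as optimised at B3LYP-D3(BJ)/def2-SVP, the barrier in electronic energy above the minimum at the reactant end of the path in the gas phase comes to 5.6 kcal/mol at B3LYP-D3(BJ)/def2-SVP, 9.0 kcal/mol at M06-2X/def2-TZVP and 8.2 kcal/mol at ωB97M-V/def2-TZVP.

The reaction energies get their own turn. How does the open chain stand against the charged ring? The geometry's own level yields a reaction energy of -39.2 kcal/mol in electronic energy between the minima at the two ends of the path at B3LYP-D3(BJ)/def2-SVP in the gas phase. The second level returns a reaction energy of -37.1 kcal/mol in electronic energy between the minima at the two ends of the path at M06-2X/def2-TZVP//B3LYP-D3(BJ)/def2-SVP in the gas phase. From the third level comes a reaction energy of -36.6 kcal/mol in electronic energy between the minima at the two ends of the path at ωB97M-V/def2-TZVP//B3LYP-D3(BJ)/def2-SVP in the gas phase.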